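Here is our step on the board, `C[C:5](=O)[N:4](C)/[CH:8]=[N:3]/C1CCC1>>C[C:5](=O)[N:3](C1CCC1)/[CH:8]=[N:4]/C`, and we begin with the groups around the reacting atoms. On the left, N4 carries a methyl group and the acetyl carbon C5, while N3 carries the cyclobutyl group. Between the two nitrogens stands C8, with its one hydrogen, and C8-N3 is drawn as the double bond. On the right the acetyl group is on N3, and N4 keeps its methyl group alone. So C5-N4 breaks, C5-N3 forms, N4-C8 rises to a double bond and C8-N3 drops to a single bond.

The step drawn here, read from left to right, is a 1,3-shift of an acyl group between the two nitrogens of an amidine.

What should that cost? The forecaster pictured a ring of C5, N4, C8 and N3 at the saddle point. It reasoned that the conjugation of N4 with the carbonyl would be largely lost there, and that the new conjugation at N3 would be only partly formed. It argued that the ring would force acute angles at C8 and C5. The forecaster thought that the carbonyl oxygen would help by taking up negative charge, and that N3 would be a good internal nucleophile. For the two ends, the forecaster reasoned that the minima would be near-identical electronically. It thought that acetyl on the same nitrogen as cyclobutyl would cost more than acetyl beside methyl. It also reasoned that methyl would stabilise the imine nitrogen somewhat less than cyclobutyl would. Both effects were expected to push the product above the reactant.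

Before anything goes on the board, we fix our terms: energies are given in electronic energy at ωB97M-V/def2-TZVP//B3LYP-D3(BJ)/def2-SVP in the gas phase, unless something else is named, and a barrier is counted from the reactant at its lowest located minimum. For the climb, the calculation arrives at a 41.0 kcal/mol barrier in electronic energy above the reactant at its lowest located minimum at ωB97M-V/def2-TZVP//B3LYP-D3(BJ)/def2-SVP in the gas phase. The blind forecast of 32.0 kcal/mol for the barrier in electronic energy above the reactant at its lowest located minimum at ωB97M-V/def2-TZVP//B3LYP-D3(BJ)/def2-SVP in the gas phase lies 9.0 kcal/mol under the calculated value.

Now we keep the structures and change the method. On the geometries optimised at B3LYP-D3(BJ)/def2-SVP, the saddle point's and those of the minima on both sides, the barrier in electronic energy above the reactant at its lowest located minimum in the gas phase comes to 40.3 kcal/mol at B3LYP-D3(BJ)/def2-SVP, 41.6 kcal/mol at B3LYP/6-31G(d), 38.8 kcal/mol at PBE0-D3(BJ)/def2-SVP, 38.7 kcal/mol at PBE0-D3(BJ)/def2-TZVP and 41.0 kcal/mol at ωB97M-V/def2-TZVP. We take the shifts one at a time. To begin, in electronic energy in the gas phase, the change from B3LYP-D3(BJ)/def2-SVP to B3LYP/6-31G(d)//B3LYP-D3(BJ)/def2-SVP raises the barrier, counted from the reactant at its lowest located minimum, by 1.3 kcal/mol. Next, in electronic energy in the gas phase, the change from B3LYP-D3(BJ)/def2-SVP to PBE0-D3(BJ)/def2-SVP//B3LYP-D3(BJ)/def2-SVP lowers the barrier, counted from the reactant at its lowest located minimum, by 1.5 kcal/mol. Last in this row, in electronic energy in the gas phase, the change from B3LYP-D3(BJ)/def2-SVP to PBE0-D3(BJ)/def2-TZVP//B3LYP-D3(BJ)/def2-SVP lowers the barrier, counted from the reactant at its lowest located minimum, by 1.6 kcal/mol.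

The medium is the final thing we vary on this saddle point. We begin with one continuum: going from the gas phase to a conductor-like polarizable continuum model of acetonitrile at B3LYP-D3(BJ)/def2-SVP, in electronic energy, lowers the barrier, counted from the reactant at its lowest located minimum, by 2.0 kcal/mol. Beside it, going from the gas phase to the SMD (solvation model based on density) continuum model of acetonitrile at B3LYP-D3(BJ)/def2-SVP, in electronic energy, lowers the barrier, counted from the reactant at its lowest located minimum, by 1.8 kcal/mol. We turn to the remaining pair. Here, going from the gas phase to a conductor-like polarizable continuum model of toluene at B3LYP-D3(BJ)/def2-SVP, in electronic energy, moves the barrier, counted from the reactant at its lowest located minimum, by 1.0 kcal/mol, which counts as about the same. And going from the gas phase to the SMD (solvation model based on density) continuum model of toluene at B3LYP-D3(BJ)/def2-SVP, in electronic energy, lowers the barrier, counted from the reactant at its lowest located minimum, by 1.1 kcal/mol.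

Where does the step lead? The path ends with a reaction energy of 2.7 kcal/mol in electronic energy between the minima at the two ends of the path at ωB97M-V/def2-TZVP//B3LYP-D3(BJ)/def2-SVP in the gas phase. We also note a reaction energy of 2.2 kcal/mol in electronic energy between the minima at the two ends of the path at B3LYP-D3(BJ)/def2-SVP in the gas phase. Beside these stands a reaction energy of 2.8 kcal/mol in electronic energy between the separate, relaxed molecules of the two sides at ωB97M-V/def2-TZVP//B3LYP-D3(BJ)/def2-SVP in the gas phase. The blind forecast of 2.0 kcal/mol for the reaction energy in electronic energy between the separate, relaxed molecules of the two sides at ωB97M-V/def2-TZVP//B3LYP-D3(BJ)/def2-SVP in the gas phase lies 0.8 kcal/mol under the calculated value and counts as a hit.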